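The bonds to make and break can be read off `CCC[C:1](=[O:3])/[CH:5]=[CH:7]\[O:9][C:4](C)=O>>CCC/[C:1]([O:3][C:4](C)=O)=[CH:5]/[CH:7]=[O:9]`: O3-C4 forms and O9-C4 breaks. As drawn, from left to right, this step is a 1,5-shift of an acyl group between the two oxygens of an enol ester of a 1,3-dicarbonyl compound.

What else has to change in the drawing? The acetyl carbon C4, with its methyl group and its own carbonyl oxygen, stands on O9 in the reactant and on O3 in the product. O3 starts as the carbonyl oxygen of the ketone at C1, and C1 carries the propyl chain on both sides of the arrow. Between the two oxygens lies the chain of C1, C5 and C7. Along it, C1-C5 rises to a double bond, C5-C7 drops to a single bond, C7-O9 rises to a double bond and O3-C1 drops to a single bond. C7 ends as the carbon of an aldehyde.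

How high is the saddle point between these two structures? The saddle point and the minima on both sides were optimised at B3LYP-D3(BJ)/def2-SVP, and every other level here is a single point on those geometries. Here the level is B3LYP-D3(BJ)/def2-SVP in the gas phase, energies are told in electronic energy and a barrier is measured from the reactant at its lowest located minimum, save where something else is named. On these structures the calculation finds a barrier of 14.6 kcal/mol above the reactant at its lowest located minimum, in electronic energy at B3LYP-D3(BJ)/def2-SVP in the gas phase. The step as a whole carries a reaction energy that comes to 2.6 kcal/mol between the reactant and the product, each at its lowest located minimum, in electronic energy at B3LYP-D3(BJ)/def2-SVP in the gas phase.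

What happens to these numbers with another basis set? B3LYP-D3(BJ)/6-31G(d) pairs the functional name of the geometry's level with a different basis set. The single point there yields a barrier of 14.4 kcal/mol above the reactant at its lowest located minimum, in electronic energy at B3LYP-D3(BJ)/6-31G(d)//B3LYP-D3(BJ)/def2-SVP in the gas phase. For the whole step it has a reaction energy that comes to 2.8 kcal/mol between the reactant and the product, each at its lowest located minimum, in electronic energy at B3LYP-D3(BJ)/6-31G(d)//B3LYP-D3(BJ)/def2-SVP in the gas phase. From B3LYP-D3(BJ)/def2-SVP to B3LYP-D3(BJ)/6-31G(d)//B3LYP-D3(BJ)/def2-SVP the barrier, counted from the reactant at its lowest located minimum, moves by 0.2 kcal/mol: the two values count as about the same; both barriers are in electronic energy in the gas phase.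

Two levels remain; they share one basis set, and each has a functional of its own. Which barrier comes from the first of them? The calculation on the same saddle point and minima returns a barrier of 15.9 kcal/mol above the reactant at its lowest located minimum, in electronic energy at PBE0-D3(BJ)/def2-TZVP//B3LYP-D3(BJ)/def2-SVP in the gas phase. Over the whole step there stands a reaction energy that comes to 3.7 kcal/mol between the reactant and the product, each at its lowest located minimum, in electronic energy at PBE0-D3(BJ)/def2-TZVP//B3LYP-D3(BJ)/def2-SVP in the gas phase. From B3LYP-D3(BJ)/def2-SVP to PBE0-D3(BJ)/def2-TZVP//B3LYP-D3(BJ)/def2-SVP the barrier, counted from the reactant at its lowest located minimum, rises by 1.3 kcal/mol; both barriers are in electronic energy in the gas phase.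

And the remaining level, on those same geometries? The saddle point now carries a barrier of 18.4 kcal/mol above the reactant at its lowest located minimum, in electronic energy at ωB97X-D/def2-TZVP//B3LYP-D3(BJ)/def2-SVP in the gas phase. For reactant and product the single points yield a reaction energy that comes to 3.4 kcal/mol between the reactant and the product, each at its lowest located minimum, in electronic energy at ωB97X-D/def2-TZVP//B3LYP-D3(BJ)/def2-SVP in the gas phase. From B3LYP-D3(BJ)/def2-SVP to ωB97X-D/def2-TZVP//B3LYP-D3(BJ)/def2-SVP the barrier, counted from the reactant at its lowest located minimum, rises by 3.8 kcal/mol; both barriers are in electronic energy in the gas phase.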